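`CO/[C:8](=[N:4]\C)[N-:7][N+:5]#[C:1]c1ccc(C(F)(F)F)cc1`

A: Look at the chain. C1 carries a para-trifluoromethylphenyl group and is bonded to N5, and N5 is bonded to N7. N5 has the formal positive charge and N7 the formal negative one. N7 is bonded to C8, which bears a methoxy group, and C8 is double-bonded to N4, which bears a methyl group. As drawn, the step reads `CO/[C:8](=[N:4]\C)[N-:7][N+:5]#[C:1]c1ccc(C(F)(F)F)cc1>>CO[c:8]1[n:4](C)[c:1](-c2ccc(C(F)(F)F)cc2)[n:5][n:7]1`.

B: So C1 stands at one end of the chain and N4 at the other. What is this step called?

A: The step drawn here, read from left to right, is a ring closure of an N-imidoyl nitrile imine to a 4H-1,2,4-triazole.

B: Which bond has to form, and what becomes of the substituents?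

A: One bond forms, C1-N4. The product holds a five-membered ring. The methyl group on N4, the methoxy group on C8 and the aryl group on C1 stay attached in the product.

B: What happens to N7-C8, C1-N5 and C8-N4 while the ring closes? And how far apart are the two ends at the saddle point?

A: The optimised transition state shows a C1-N4 distance of 2.47 Å at the transition state. The closed ring comes with a C1-N4 distance of 1.39 Å at the product end of the path.

B: How far has that new bond come in terms of bond order?

A: The bond orders are of Wiberg's kind, in the IAO basis and the charges are IAO charges, at B3LYP-D3(BJ)/def2-SVP. The new contact shows a bond order of 0.17 for C1-N4 at the transition state. C1-N4 has made 12% of its change in bond order.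

B: And the bonds along the chain?

A: The chain shows a bond order of 1.12 for N7-C8, a bond order of 2.19 for C1-N5 and a bond order of 1.66 for C8-N4.

B: Where does that put the saddle point between reactant and product, and does the path pause anywhere?

A: This is an early transition state, and the path runs in one stage.

B: What about the two atoms that meet? Does the charge on either of them change much on the way in?

A: The calculation pairs C1 with a charge of 0.09 e at the reactant end of the path with C1 with a charge of 0.15 e at the transition state. The other end of the new bond has N4 with a charge of -0.41 e at the reactant end of the path and N4 with a charge of -0.39 e at the transition state.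

B: How high is the climb, then?

A: Energies are given in electronic energy at ωB97M-V/def2-TZVP//B3LYP-D3(BJ)/def2-SVP in the gas phase and a barrier is counted from the reactant at its lowest located minimum, unless something else is named. The climb comes out as a barrier of 4.7 kcal/mol in electronic energy above the reactant at its lowest located minimum at ωB97M-V/def2-TZVP//B3LYP-D3(BJ)/def2-SVP in the gas phase.

B: And with a continuum medium around the molecule?

A: Going from the gas phase to the SMD (solvation model based on density) continuum model of acetonitrile at B3LYP-D3(BJ)/def2-SVP, in electronic energy, raises the barrier, counted from the reactant at its lowest located minimum, by 1.7 kcal/mol. For the other medium, going from the gas phase to a conductor-like polarizable continuum model of toluene at B3LYP-D3(BJ)/def2-SVP, in electronic energy, moves the barrier, counted from the reactant at its lowest located minimum, by 0.7 kcal/mol: the two values count as about the same.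

B: Where does the step end?

A: The ring closure ends with a reaction energy of -59.3 kcal/mol in electronic energy between the reactant and the product, each at its lowest located minimum at ωB97M-V/def2-TZVP//B3LYP-D3(BJ)/def2-SVP in the gas phase.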